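`CC(C)C[CH2:6][CH2:3][Se@@:1](C)=[O:2]`

Which bonds among H6, O2, C6, C3 and Se1 have to be made and broken in `CC(C)C[CH2:6][CH2:3][Se@@:1](C)=[O:2]>>CC(C)C[CH:6]=[CH2:3].C[Se:1][OH:2]`?

As drawn, from left to right, this step is a selenoxide syn elimination.

What is the starting molecule? The reactant `CC(C)C[CH2:6][CH2:3][Se@@:1](C)=[O:2]` has selenium at its centre. As drawn, Se1 carries three groups: a methyl group, O2 by a double bond, and the methylene carbon C3, and the drawing marks a defined configuration at Se1. C3 bears two hydrogens and is joined to C6. C6 is a second methylene carbon: H6 is one of its two hydrogens, and its remaining neighbour is the branched isobutyl chain. O2 and H6 are linked through Se1, C3 and C6, and O2 bears no hydrogen in the reactant.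

Which bonds change? One bond forms: H6-O2 is the new bond. Two bonds break: H6-C6 breaks, and C3-Se1 breaks. C6-C3 rises to a double bond, and Se1-O2 drops to a single bond. The single molecule therefore comes apart into two.

What stays untouched? The methyl group on Se1 keeps its place, and the isobutyl chain stays on C6. Every bond inside that chain is the same on both sides of the arrow.

What comes out? One product is the alkene `[CH2:3]=[CH:6]CC(C)C`, in which C3 is a terminal methylene and C6 bears one hydrogen and the isobutyl chain. The other is `C[Se:1][OH:2]`, in which Se1 holds its methyl group and O2, and O2 now bears the former H6.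

On geometries from B3LYP-D3(BJ)/def2-SVP throughout: electronic energies in the gas phase, with barriers from the reactant at its lowest located minimum. At M06-2X/def2-TZVP this step's barrier is 25.5 kcal/mol, at ωB97M-V/def2-TZVP 26.4 kcal/mol: a move by +0.9 kcal/mol. That move has a median of +0.9 kcal/mol in its class (35 steps computed alike) and runs from +0.4 kcal/mol to +1.1 kcal/mol in eight of ten: this step lies inside that span. The barrier at M06-2X/def2-TZVP with the class's median added came within 0.5 kcal/mol of the barrier at ωB97M-V/def2-TZVP in eight of ten or more of these steps: allow for as much on a next step of the class. For this step the sum is 26.4 kcal/mol and the barrier at ωB97M-V/def2-TZVP 26.4 kcal/mol: 0.0 kcal/mol apart, within the allowance; without the median added the miss is 0.9 kcal/mol; this step is one of the 35 steps counted.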